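On seeing `COc1ccccc1-[n:2]1[n:6][c:3](C)[o:7][c:4]1=O>>COc1ccccc1[N-:2][N+:6]#[C:3]C.O=[C:4]=[O:7]`, the forecaster thought that the five-membered ring would come apart into a nitrile imine and carbon dioxide only at a price.

The step drawn here, read from left to right, is a loss of carbon dioxide from a 1,3,4-oxadiazol-2(3H)-one to a nitrile imine.

Start with the drawing on the left. The ring has five atoms: N2, N6, C3, O7 and C4. N2 carries the aryl group with its ortho methoxy group, C3 carries a methyl group, and C4 carries the carbonyl oxygen. Two bonds break, C3-O7 and N2-C4. On the right, N6 and C3 are joined by a triple bond, N2 bears the formal negative charge and N6 the formal positive charge, and C4 and O7 have left as carbon dioxide.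

The forecaster reasoned that the ring should be stabilised and that the nitrile imine should be a high-energy dipole. It argued that the energy change should be clearly uphill and that the barrier should sit well above it. The forecaster reasoned that two sigma bonds would have to go against only weak compensation from the new triple bond and the cumulene of carbon dioxide. The methyl group on C3 and the lone pair on N6 should favour positive charge on the C3-N6 unit, and stretching C3-O7 should leave negative charge on the two oxygens. The aryl group on N2 could spread the negative charge gathering there as N2-C4 loosens. The forecaster judged that N2-C4 has amide character; it reasoned that this bond should be the stronger one and should lag. From this one would expect C3-O7 to be considerably stretched at the transition state and N2-C4 to be only moderately elongated. Since the products should lie above the reactant and both bonds should be substantially broken before the new pi systems were established, the transition state should lie late on the path.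

Energy comes next. Barriers are counted from the minimum at the reactant end of the path; unless something else is named they are given in electronic energy, in the gas phase, at PBE0-D3(BJ)/def2-TZVP//B3LYP-D3(BJ)/def2-SVP. The two ends of the path are set apart by a 42.1 kcal/mol reaction energy in electronic energy between the minima at the two ends of the path at PBE0-D3(BJ)/def2-TZVP//B3LYP-D3(BJ)/def2-SVP in the gas phase. For the climb itself, the calculation gives a barrier of 56.3 kcal/mol in electronic energy above the minimum at the reactant end of the path at PBE0-D3(BJ)/def2-TZVP//B3LYP-D3(BJ)/def2-SVP in the gas phase. The blind forecast of 40.0 kcal/mol for the barrier in electronic energy above the minimum at the reactant end of the path at PBE0-D3(BJ)/def2-TZVP//B3LYP-D3(BJ)/def2-SVP in the gas phase came out 16.3 kcal/mol too low.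

Now the two ring bonds at the heart of the step. The ring starts with a C3-O7 distance of 1.36 Å at the reactant end of the path, and the optimised saddle point has a C3-O7 distance of 2.32 Å at the transition state. The forecast of 2.15 Å for C3-O7 came out 0.17 Å too short. On the nitrogen side of the carbonyl carbon, the ring starts with an N2-C4 distance of 1.38 Å at the reactant end of the path, and the saddle point has an N2-C4 distance of 1.72 Å at the transition state. The forecast of 1.85 Å for N2-C4 came out 0.13 Å too long, which counts as a hit.

Lengths tell only part of what happens to the electrons. By bond order is meant the Wiberg bond order in the IAO basis, by charge the IAO charge, at B3LYP-D3(BJ)/def2-SVP. O7 carries -0.31 e on O7 at the reactant end of the path, and then -0.51 e on O7 at the transition state. N2 carries -0.07 e on N2 at the reactant end of the path, and then -0.14 e on N2 at the transition state. Among the ring bonds that stay, the computed structure has a bond order of 2.25 for C3-N6, a bond order of 1.59 for C4-O7 and a bond order of 1.24 for N6-N2. For the two bonds on their way out, the bond order of N2-C4 at the transition state, 0.56, is larger than that of C3-O7, 0.14.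

How far along the path does the saddle point stand? The path has a single stage. C3-O7 stands at 86% of its change in bond order at the transition state, and N2-C4 stands at 51% of its change in bond order. The two breaking bonds have made 69% of their change in bond order on average. The blind forecast that the transition state would be late holds: the transition state is late.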